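`C[C:6](=[O:3])/[CH:8]=[CH:5]\[O:1][CH:7]=O>>C/[C:6]([O:3][CH:7]=O)=[CH:8]/[CH:5]=[O:1]`

`C[C:6](=[O:3])/[CH:8]=[CH:5]\[O:1][C:7](=O)C1OCCO1>>C/[C:6]([O:3][C:7](=O)C1OCCO1)=[CH:8]/[CH:5]=[O:1]`

The two reactions shown share their class: either one, taken from left to right as drawn, is a 1,5-shift of an acyl group between the two oxygens of an enol ester of a 1,3-dicarbonyl compound.

The hydrogen member and the 1,3-dioxolan-2-yl member differ in one group, the group on C7: a hydrogen atom in the hydrogen member, and in the 1,3-dioxolan-2-yl member a ring joined to C7 through the carbon that stands between the two ring oxygens. On the left-hand side of each reaction stands an enol ester: O1 links C7 to C5, C5 is double-bonded to C8, and C8 is bonded to C6, the ketone carbon that carries O3. On the right-hand side stands an isomer in which C7 is attached to O3, and C5 is an aldehyde carbon with O1 as its oxygen. The bond changes are the same in both reactions. O3-C7 forms, and O1-C7 breaks. C6-C8 rises to a double bond. C5-O1 rises to a double bond. O3-C6 drops to a single bond. C8-C5 drops to a single bond. The changed group stands directly on C7 on both sides, on the atom that holds both the bond that forms and the bond that breaks.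

Structures are not part of the comparison: reactants and products are those optimised at B3LYP-D3(BJ)/def2-SVP for both levels; right-hand side less left-hand side, taken between the reactant and the product, each at its lowest located minimum: that is either member's reaction energy; only the level changes; the reaction energies stay electronic and in the gas phase; lower means more negative or less positive, and a lower member is named only where the two differ by more than 1.0 kcal/mol.

Taken at B3LYP-D3(BJ)/def2-SVP, the reaction energy is 2.7 kcal/mol in the hydrogen member's case and 4.5 kcal/mol in the 1,3-dioxolan-2-yl member's: a difference of 1.8 kcal/mol, and the hydrogen member lies lower.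

At ωB97M-V/def2-TZVP the reaction energy of the hydrogen member is 2.7 kcal/mol and that of the 1,3-dioxolan-2-yl member 4.7 kcal/mol: a difference of 2.0 kcal/mol, and the hydrogen member lies lower.

The difference, the 1,3-dioxolan-2-yl member's reaction energy less the hydrogen member's, is what a formal exchange would cost or give: the 1,3-dioxolan-2-yl member's reaction forwards together with the hydrogen member's backwards.

Putting ωB97M-V/def2-TZVP in place of B3LYP-D3(BJ)/def2-SVP shifts the hydrogen member's reaction energy by 0.0 kcal/mol and the 1,3-dioxolan-2-yl member's by +0.2 kcal/mol; the difference reads +1.8 kcal/mol at B3LYP-D3(BJ)/def2-SVP and +2.0 kcal/mol at ωB97M-V/def2-TZVP and so changes by 0.2 kcal/mol.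

Within the class (310 counted pairs from 234 reactions), the median shift of a reaction energy is 0.3 kcal/mol in size, the median change of a difference 0.3 kcal/mol; eight in ten differences change by 0.8 kcal/mol or less; of 83 pairs with a lower member at B3LYP-D3(BJ)/def2-SVP, that member is still the lower at ωB97M-V/def2-TZVP in 56, the other one in none, and the call is too close in 27; this pair is part of that count.

For a pair of the class that was not counted, take the difference at ωB97M-V/def2-TZVP to be its value at B3LYP-D3(BJ)/def2-SVP: within 0.8 kcal/mol of that value eight times out of ten; the ranking is kept in 56 of 83 ranked pairs; for a single reaction energy the median shift, 0.3 kcal/mol, is not above the 0.3 kcal/mol by which a difference changes; the counts compare one setting with the other and give no verdict on either level.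

This pair: a change of 0.2 kcal/mol in the difference, within the 0.8 kcal/mol that covers eight pairs in ten; the ranking is the same both times: the hydrogen member lies lower at B3LYP-D3(BJ)/def2-SVP and at ωB97M-V/def2-TZVP.

How often such an estimate holds was counted on some computed cases of the class; for further cases it may hold less often.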